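In `C=[C:8](C)[CH2:6][OH:9]` the hydroxyl group sits on the methylene carbon C6, and next door C8 carries a methyl group and a double bond to a methylene end. In `NC[CH:2]=[O:4]`, aminoacetaldehyde, the aldehyde carbon C2 bears one hydrogen and an aminomethyl group, with O4 as its carbonyl oxygen. The step as drawn is `C=[C:8](C)[CH2:6][OH:9].NC[CH:2]=[O:4]>>[O:9]=[CH2:6].C=[C:8](C)[CH:2](CN)[OH:4]`. The steps classed with this one are steps that start from two molecules, taken from a public data set and computed anew; they share one pattern of bonds with it: a carbon-carbon bond forms, a hydrogen-oxygen bond forms, a carbon-carbon bond breaks, a hydrogen-oxygen bond breaks, a carbon-oxygen single bond becomes a double bond and a carbon-oxygen double bond becomes a single bond. The class takes in which changing bonds share an atom and leaves out all else in a structure; in size the members go up to 10 non-hydrogen atoms. Here the alcohol gives up two things to the aldehyde in the same step: its hydroxyl hydrogen and the carbon C8 with the groups on it. On the oxygen side, O9-H9 breaks and H9-O4 forms, so the hydrogen passes from the alcohol oxygen to the carbonyl oxygen. On the carbon side, C6-C8 breaks and C8-C2 forms, so C8 ends up on the aldehyde carbon. C6-O9 rises to a double bond, and C2-O4 drops to a single bond. At the saddle point the reacting atoms form a ring of six: C8, C6, O9, H9, O4 and C2. New on the right are formaldehyde, `[CH2:6]=[O:9]`, made of C6 and O9 with the two hydrogens of C6, and the amino alcohol `C=[C:8](C)[CH:2]([OH:4])CN`, in which C2 now bears a hydroxyl group and C8. The geometries come from B3LYP-D3(BJ)/def2-SVP; the barriers, electronic energies in the gas phase, count from the separated molecules. Between M06-2X/def2-TZVP and ωB97M-V/def2-TZVP this step's barrier moves by +2.2 kcal/mol: from 53.1 kcal/mol to 55.3 kcal/mol. Among the 119 steps of its class computed alike the median move is +1.4 kcal/mol; between -0.2 kcal/mol and +2.2 kcal/mol lie eight of ten: this step lies at the upper edge of that span. The class moves by +1.4 kcal/mol in the median, by less than its allowance; on a single step the median may help or not; the barrier at ωB97M-V/def2-TZVP of a next step computed alike is estimated by its barrier at M06-2X/def2-TZVP with the class's median added, give or take 1.6 kcal/mol: the sum lay that near in eight of ten or more of the steps counted. If nothing is added, this step's barrier at M06-2X/def2-TZVP is 2.2 kcal/mol off the one at ωB97M-V/def2-TZVP; with the median added the sum reads 54.5 kcal/mol and misses by 0.8 kcal/mol: within the allowance. This step is itself among the 119 steps counted.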